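How high is the barrier of the step `C1([C@@H](C(C(OC/C=C/c2ccccc2)=O)=CN(C=1)[C:7](=[O:3])[O:8][C:4]([CH3:2])(C)C)c1cccc(C(F)(F)F)c1)C(=O)O>>[C:4](C)(C)=[CH2:2].c1cc([C@@H]2C(C(OC/C=C/c3ccccc3)=O)=CN([C:7]([OH:3])=[O:8])C=C2C(=O)O)cc(C(F)(F)F)c1`, and how long are O3-H2 and C4-O8 at its transition state?

The forecaster pictured one concerted event in which O3 would reach back for H2 on C2 and C4-O8 would break. The forecaster reasoned that the break of C4-O8 would be much further along than the proton transfer. It reasoned that tertiary C4 should stabilise positive charge. The transition state should therefore resemble a tight ion pair, with a cation-like tert-butyl fragment on a carboxylate-like carbamate unit. C4-O8 should be stretched beyond a normal single bond. The forecaster expected H2 to sit between C2 and O3, slightly closer to carbon. It reasoned that the basic carbonyl oxygen need only take H2 once the cationic fragment had acidified the methyl group.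

For the barrier, the forecaster reasoned that the ring nitrogen's lone pair would be drawn into the ring by the carbonyl groups on both vinyl positions. That should make the carbamate a somewhat better leaving group, and it should also make O3 less basic. The forecaster expected a modest net lowering of the barrier relative to simple alkyl carbamates. It reasoned that the gas phase would offer no stabilisation of the charge separation. It argued that a purely electronic barrier should stand above typical activation energies.

This is a loss of isobutene from a tert-butyl carbamate. In the reactant C4 is bonded to O8 and C2 bears H2. In the products C4 and C2 belong to isobutene, and the former H2 sits on O3. Two bonds break, C4-O8 and C2-H2, and one forms, O3-H2. C7-O3 becomes single, O8-C7 becomes double, and C4-C2 becomes double.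

The origin of energies and coordinates is a neural network potential, OrbMol v2. The potential was built to copy ωB97M-V/def2-TZVPD. A small network trained on like steps at the potential's target DFT level corrected each electronic energy. Gas-phase electronic energy is meant, measured from the path's first minimum. The step as drawn carries a reaction energy of 11.8 kcal/mol, from the first minimum to the last, the products lying together as one complex. The reactant faces a barrier of 38.7 kcal/mol. The blind forecast of 37.0 kcal/mol for the barrier came out 1.7 kcal/mol too low. The path was traced from a single initial conformer.

Now the geometry of the saddle point. The reactant has a C4-O8 length of 1.47 Å at the path's reactant end, and the saddle point has C4-O8 measuring 2.34 Å at the saddle. The forecast of 2.35 Å for C4-O8 lay 0.01 Å too long.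

GFN2-xTB provided the bond orders, of Wiberg's kind. The saddle point carries a bond order of 0.12 for C4-O8. Within the carbamate unit it carries a bond order of 1.39 for C7-O3 and a bond order of 1.51 for O8-C7. In the isobutene part it carries a bond order of 1.37 for C4-C2.

Next comes the hydrogen on C2. The reactant has C2-H2 of length 1.09 Å at the reactant end of the path, and the saddle point has C2-H2 measuring 1.23 Å at the transition state. The same picture carries a bond order of 0.57 for C2-H2.

Then comes the bond to O3, where the saddle point carries a bond order of 0.24 for O3-H2. The product has O3-H2 at 0.98 Å at the path's end, and the saddle point has O3-H2 measuring 1.46 Å in the transition structure. The forecast of 1.30 Å for O3-H2 was 0.16 Å too short. The electronic energies contain no zero-point energy, while a hydrogen moves in this step.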